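`CC(=O)[C:4](/[CH:7]=[CH:3]\[CH:5]=[CH2:9])=[O:8]`

One bond has to be made, C9-O8, and five others change their order, in the step drawn as `CC(=O)[C:4](/[CH:7]=[CH:3]\[CH:5]=[CH2:9])=[O:8]>>CC(=O)[C:4]1=[CH:7][CH:3]=[CH:5][CH2:9][O:8]1`. The step drawn here, read from left to right, is a 6 pi electrocyclic ring closure. The reactant is an open chain of seven carbons. At one end a methyl group stands on the carbonyl of an acetyl group, and that acetyl group is attached to C4, which carries the second carbonyl oxygen, O8. From C4 the chain runs on through C7, C3 and C5 to C9, a methylene end. Double bonds lie between C4 and O8, between C7 and C3, and between C5 and C9, each separated from the next by a single bond, and C4 and C5 stand cis across the C3-C7 double bond. C7, C3 and C5 each carry one hydrogen, and C9 carries two. C9-O8 is the one bond that forms, and it joins the two ends of this run of six atoms. C4-O8, C3-C7 and C9-C5 each drop to a single bond. C5-C3 and C7-C4 each rise to a double bond. Nothing on this list breaks outright, and no hydrogen changes its atom. The acetyl group stays on C4, and its carbonyl stands outside the list. The product `CC(=O)[C:4]1=[CH:7][CH:3]=[CH:5][CH2:9][O:8]1` holds a new ring of six atoms, five carbons and one oxygen. O8 is now a ring oxygen between C4 and C9, C9 a ring methylene, and C4 a ring carbon bearing the acetyl group beside its double bond to C7. The geometries come from B3LYP-D3(BJ)/def2-SVP; the barriers, electronic energies in the gas phase, count from the reactant at its lowest located minimum. From B3LYP-D3(BJ)/def2-SVP to B3LYP-D3(BJ)/def2-TZVP this step's barrier goes from 19.5 kcal/mol to 19.3 kcal/mol: by -0.2 kcal/mol. That move has a median of +0.6 kcal/mol in its class (171 steps computed alike) and runs from +0.1 kcal/mol to +1.0 kcal/mol in eight of ten: this step lies under the lower end of that span. Add the class's median to a barrier at B3LYP-D3(BJ)/def2-SVP: in eight of ten or more of these steps the sum lay within 0.5 kcal/mol of the barrier at B3LYP-D3(BJ)/def2-TZVP; on a next step of the class allow for as much. For this step the sum did not come within the allowance: 20.1 kcal/mol, 0.8 kcal/mol from its barrier at B3LYP-D3(BJ)/def2-TZVP.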